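`C[CH:1](C)[C@@:8](C)(N)[C:7](N)=O`

Which of the bonds C7-H1, C1-H1, C8-C7 and C8-C1 have to be made, and which have to be broken? You answer that from the reaction itself: `C[CH:1](C)[C@@:8](C)(N)[C:7](N)=O>>C[C:1](C)=[C:8](C)N.N[CH:7]=O`. The bonds that change in this step: a carbon-hydrogen bond forms, a carbon-carbon bond breaks, a carbon-hydrogen bond breaks and a carbon-carbon single bond becomes a double bond; the members of its class, steps that start from one molecule, drawn from two public data sets and recomputed here, share this pattern. Membership goes by the changing bonds and by which of them share an atom, not by what else the molecule bears; the largest member has 10 non-hydrogen atoms.

Start with the reactant, `C[CH:1](C)[C@@:8](C)(N)[C:7](N)=O`. What is it? It is a primary amide, and C7 is its carbonyl carbon, bearing the oxo oxygen, an amino group and C8. C8 is a quaternary carbon and, as drawn, a stereocentre, with four different groups on it: C7, a methyl group, an amino group and C1. And C1? It is the methine carbon of an isopropyl group, with two methyl groups and the hydrogen H1 on it. You can see that the neighbours C1 and C8 carry H1 and C7.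

Now the changes. C1-H1 breaks and C8-C7 breaks. C7-H1 forms, and C8-C1 rises to a double bond. At the saddle point the reacting atoms C1, C8, C7 and H1 form a ring of four atoms. What comes out? Two molecules: `C[C:1](C)=[C:8](C)N`, an enamine, whose new double bond joins C1, now with its two methyl groups alone, to C8, now with a methyl and an amino group; and `N[CH:7]=O`, formamide, with the former H1 on C7.

The two barriers are taken from the minimum at the reactant end of the path; one level serves throughout, B3LYP-D3(BJ)/def2-SVP, for geometries and harmonic frequencies too; free energies are for an ideal gas at 1 atm, 298.15 K; in this class one molecule passes through the saddle point. To the electronic barrier are added the changes in zero-point energy and thermal enthalpy and the entropy term, which is minus the temperature times the change in entropy. This step's barrier goes from 89.0 kcal/mol in electronic energy to 86.3 kcal/mol in free energy: by -2.7 kcal/mol. 270 steps counted for the class: a median correction of -3.1 kcal/mol, four in five between -6.1 kcal/mol and -2.0 kcal/mol; this step's correction lies inside that range. With 3.1 kcal/mol taken off, the electronic barrier met the barrier in free energy within 3.0 kcal/mol in at least four of five counted steps; the same serves for a further step of the class. Applied here the rule yields 85.9 kcal/mol, the calculation 86.3 kcal/mol; that leaves 0.4 kcal/mol, which is inside the margin.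

How often such an estimate holds was counted on some computed cases of the class; for further cases it may hold less often.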